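Bonds to make and break in this one, going by the labels in `C1CC1[N+:1](=[CH2:3])[O-:6].COC[N:7]=[CH2:4]>>COC[N:7]1[CH2:3][N:1](C2CC2)[O:6][CH2:4]1`. The step drawn here, read from left to right, is a 1,3-dipolar cycloaddition of a nitrone to an imine. Two bonds form: C3-N7 and O6-C4. Nothing breaks outright as drawn. C3-N1 drops to a single bond, and N7-C4 drops to a single bond.

Now the partners. On the left stands the nitrone `[CH2:3]=[N+:1]([O-:6])C1CC1`. Its nitrogen N1 carries a formal plus charge and has three neighbours: the methylene carbon C3 through a double bond, the oxygen O6 through a single bond, and a cyclopropyl group, a three-membered carbon ring attached through one of its carbons. O6 carries the formal minus charge. C3 bears two hydrogens. The other partner is the imine `[CH2:4]=[N:7]COC`, with no formal charges. Its N7 is doubly bonded to the methylene carbon C4, which also bears two hydrogens. N7 has a methoxymethyl group as well: a methylene carbon joined to N7, then an ether oxygen, then a methyl group.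

Pairing to keep straight: the nitrone's carbon C3 joins the imine's nitrogen N7, and the nitrone's oxygen O6 joins the imine's carbon C4. At the transition state the reacting atoms form a ring of five atoms, and the shape is endo.

The product is `COC[N:7]1[CH2:4][O:6][N:1](C2CC2)[CH2:3]1`. New in it is a saturated five-membered ring, running O6, N1, C3, N7, C4 and back to O6. N1 bears the cyclopropyl group, N7 bears the methoxymethyl group, and the formal charges are gone.

Barriers from the separated molecules, in electronic energy, in the gas phase, on geometries optimised at B3LYP-D3(BJ)/def2-SVP. From M06-2X/def2-TZVP to ωB97M-V/def2-TZVP this step's barrier goes from 9.0 kcal/mol to 8.4 kcal/mol: by -0.6 kcal/mol. Over 47 steps of the class, computed alike, that change has a median of -0.6 kcal/mol; its middle eight tenths run from -1.1 kcal/mol to -0.2 kcal/mol: this step lies inside that span. What to allow for on a next step of this class computed alike: 0.5 kcal/mol around the barrier at M06-2X/def2-TZVP with the class's median added, as in eight of ten or more of these steps. For this step the sum is 8.4 kcal/mol and the barrier at ωB97M-V/def2-TZVP 8.4 kcal/mol: 0.0 kcal/mol apart, within the allowance; with nothing added the two barriers lie 0.6 kcal/mol apart; this step is one of the 47 steps counted.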